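Which atoms of these two molecules become bonded to each other, and what sits at each of them?

Start with the drawing, which shows the groups on and next to the reacting atoms: `COC(=O)[N-:4][N+:5](C)=[CH2:3].CO[CH:8]=[CH2:2]>>COC(=O)[N:4]1[N:5](C)[CH2:3][CH2:2][C@@H:8]1OC`. As drawn, from left to right, this step is a 1,3-dipolar cycloaddition of an azomethine imine to an alkene.

The dipole is `[CH2:3]=[N+:5](C)[N-:4]C(=O)OC`, and its reacting chain runs C3, N5, N4. N4 bears a negative formal charge and carries the ester group, a methoxycarbonyl unit. N5 bears a positive formal charge and a methyl group, and it is double-bonded to C3, a methylene end. The alkene is `[CH2:2]=[CH:8]OC`: C2 is its methylene end, and C8 carries a methoxy group and one hydrogen.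

On the product side stands a single molecule, `COC(=O)[N:4]1[C@@H:8](OC)[CH2:2][CH2:3][N:5]1C`, a saturated five-membered ring with two neighbouring nitrogens. Two bonds form between the partners. C3-C2 forms as a new bond, joining the two methylene ends. N4-C8 forms as a new bond, joining the nitrogen with the ester group to the carbon with the methoxy group. C3-N5 drops to a single bond, and C2-C8 drops to a single bond. N4 and N5 carry no formal charge in the product, and C8 is a stereocentre as drawn.

One set of geometries, optimised at B3LYP-D3(BJ)/def2-SVP, serves both levels; electronic energies in the gas phase are used throughout; a reaction energy is the difference between the separate, relaxed molecules of the two sides. This step's reaction energy reads -44.6 kcal/mol at B3LYP/def2-SVP and -51.8 kcal/mol at B3LYP-D3(BJ)/def2-SVP; that is a shift of -7.2 kcal/mol. Over 238 counted steps of this class, the shift has a median of -8.8 kcal/mol, eight of ten from -10.7 kcal/mol to -7.3 kcal/mol; this step is among those counted and lies over that span. With a further step of this class in hand, its reaction energy at B3LYP/def2-SVP less 8.8 kcal/mol stands for the one at B3LYP-D3(BJ)/def2-SVP, allowing 1.9 kcal/mol (how far the span above reaches from its median); the margin tells how well the one level can stand in for the other in this class, not how accurate either is. For this step the rule yields -44.6 kcal/mol less 8.8 kcal/mol, that is -53.4 kcal/mol; the value computed at B3LYP-D3(BJ)/def2-SVP is -51.8 kcal/mol, a gap of 1.6 kcal/mol, inside the margin; since the margin is the span's longer side, a step beyond the end nearer the median can still lie inside it.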